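The forecaster looked at the two molecules and thought first about which one would give electrons and which one would take them. Here is the step as drawn: `C/[N+:8]([CH2-:2])=[CH:5]/c1ccc(F)cc1.O=C[CH:7]=[CH2:3]>>C[N:8]1[CH2:2][C@H:7](C=O)[CH2:3][C@@H:5]1c1ccc(F)cc1`.

As drawn, from left to right, this step is a 1,3-dipolar cycloaddition of an azomethine ylide to an alkene.

Partner A is `[CH2-:2]/[N+:8](C)=[CH:5]\c1ccc(F)cc1`, which bears C2, C5 and N8, and partner B is `[CH2:3]=[CH:7]C=O`, which bears C3 and C7.

I read the drawing before anything else. N8 carries a formal plus charge and a methyl group. C2 is a methylene end with a formal minus charge. C5 is double-bonded to N8, and it carries an aryl ring with a fluorine atom on it. Partner B has one carbon-carbon double bond, C3-C7. C3 is a bare methylene end. C7 carries the formyl group. Two bonds form: C5-C3 and C2-C7. C5-N8 drops to a single bond. C3-C7 drops to a single bond. In the product, N8, C2, C7, C3 and C5 make up a five-membered ring. The formyl group stays on C7 and the aryl ring stays on C5. That much I can see on the page.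

Now the forecaster's line of thought. The forecaster reasoned that partner A was the electron-rich side and partner B the electron-poor one. It reasoned that the main flow of electrons would run from a filled orbital of partner A into the empty orbital of partner B. That empty orbital should be largest at C3. The forecaster argued that C5 would be the place where the donor character of partner A gathers. The forecaster concluded that C5-C3 should form ahead of C2-C7. C2-C7 was expected to stay long at the saddle point. The forecaster judged that partner A was a high-energy species and that partner B was a good acceptor. The forecaster inferred that the barrier should be low and that the transition state should be early.

Now I turn to the calculation. The path has a single stage. So I have one saddle point to look at. Before I talk about energy, I need my terms: unless something else is named, barriers are counted from the separated molecules and given in electronic energy, in the gas phase, at ωB97M-V/def2-TZVP//B3LYP-D3(BJ)/def2-SVP.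

I look at the two ends of the step. Between them lies a reaction energy that comes to -71.8 kcal/mol in electronic energy between the separate, relaxed molecules of the two sides at ωB97M-V/def2-TZVP//B3LYP-D3(BJ)/def2-SVP in the gas phase.

Now the saddle point. What does it cost each molecule to take its shape there? Partner A carries an electronic distortion energy of partner A of 7.3 kcal/mol at B3LYP-D3(BJ)/def2-SVP in the gas phase. Partner B carries an electronic distortion energy of partner B of 3.7 kcal/mol at B3LYP-D3(BJ)/def2-SVP in the gas phase. Between the two stands an electronic interaction energy of -18.6 kcal/mol between the two distorted partners at the transition state at B3LYP-D3(BJ)/def2-SVP in the gas phase.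

How high is the pass? From the complex, the calculation gives a barrier that comes to 1.6 kcal/mol in electronic energy above the complex of the two partners at ωB97M-V/def2-TZVP//B3LYP-D3(BJ)/def2-SVP in the gas phase. From the separated molecules, the same saddle point has a barrier that comes to -5.5 kcal/mol in electronic energy above the separated molecules at ωB97M-V/def2-TZVP//B3LYP-D3(BJ)/def2-SVP in the gas phase. The blind forecast of 8.0 kcal/mol for the barrier in electronic energy above the separated molecules at ωB97M-V/def2-TZVP//B3LYP-D3(BJ)/def2-SVP in the gas phase turned out 13.5 kcal/mol too high.

The minus sign means that the saddle point lies below the separated molecules, which first bind to a complex 7.1 kcal/mol below them.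

I leave the energies there and go to the geometry. I start with C5-C3. The optimised structure has a C5-C3 distance of 2.37 Å at the transition state, against a C5-C3 distance of 1.56 Å at the product end of the path. The blind forecast of 2.25 Å for C5-C3 at the transition state turned out 0.12 Å too short, which counts as a hit.

Then C2-C7. The saddle point shows a C2-C7 distance of 2.54 Å, against a C2-C7 distance of 1.56 Å at the product end of the path. The blind forecast of 2.75 Å for C2-C7 at the transition state turned out 0.21 Å too long.

Distances are one measure and bond orders are another, so I take those next. The bond orders are of Wiberg's kind, in the IAO basis and the charges are IAO charges, at B3LYP-D3(BJ)/def2-SVP. The two new bonds stand at a C5-C3 bond order of 0.29 at the transition state and a C2-C7 bond order of 0.20. The three bonds of partner A and partner B that I watch alongside them show a C5-N8 bond order of 1.24, a C3-C7 bond order of 1.58 and a C2-N8 bond order of 1.38.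

One last question remains: how far along the path is this structure? C5-C3 stands at 24% of its change in bond order, and C2-C7 stands at 17% of its change in bond order. The two forming bonds have made 20% of their change in bond order on average. The blind forecast that the transition state would be early holds: the saddle point is early.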